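The forecaster looked at one drawn step: `C[C:11]([O:3][c:10]1c(c[cH:4][c:9](CC)[cH:5]1)/C(=N/O)c1ccc(cc1)Cl)(C)[CH:7]=[CH2:6]>>[C:10]1(C(/C(c2ccc(Cl)cc2)=N/O)=C[CH:4]=[C:9](CC)[C@@H:5]1[CH2:6][CH:7]=[C:11](C)C)=[O:3]`. It thought first of the ring and reasoned that the product would have lost its benzene character.

Read left to right, the step is the Claisen rearrangement of an allyl aryl ether.

Which atoms are involved? In the reactant O3 joins the ring carbon C10 to C11, and C11 carries two methyl groups and a vinyl group made of C7 and C6. C5 is the ring carbon between C10 and C9, and C9 carries an ethyl group. In the product C6 is bonded to C5, while O3 and C11 are no longer bonded. So C6-C5 forms and C11-O3 breaks.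

How high should the barrier be? The forecaster reasoned that the loss of the benzene ring would push the barrier up. It thought the two methyl groups on C11 would weaken the breaking bond, since a tertiary allylic carbon should stabilise developing positive and radical character. It expected a barrier below that of the unsubstituted allyl ether. The forecaster judged that the ethyl group beside C5 would change little. It also assumed that the unhindered methylene end at C6 would help. The forecaster then guessed one figure for the barrier.

How long should the two changing bonds be at the transition state? The forecaster reasoned that bond breaking would outrun bond making. It expected this effect to be stronger with a stabilised tertiary allyl fragment. The forecaster pictured C11-O3 stretched well beyond its normal length. It expected the forming C6-C5 bond to remain long.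

What does the barrier come to? A neural network potential named OrbMol v2 produced both geometries and energies. Barriers start from the path's first minimum, in gas-phase electronic energy, if nothing else is said. The calculation finds a 32.9 kcal/mol barrier, and the blind forecast of 29.0 kcal/mol for the barrier turned out 3.9 kcal/mol too low. The step as a whole carries a reaction energy of 8.4 kcal/mol, from start to end of the path. A single initial conformer lies behind the barrier.

What do the other bonds look like at the transition state? Wiberg bond orders come from GFN2-xTB. In the ring, the computed structure shows a bond order of 1.19 for C10-C5 at the transition state and a bond order of 1.25 for C5-C9. The ring also shows a bond order of 1.53 for C9-C4. Toward the oxygen there is a bond order of 1.45 for O3-C10. In the allyl unit the computed values are a bond order of 1.40 for C7-C11 and a bond order of 1.49 for C6-C7.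

Then the forming bond. The product has C6-C5 at 1.57 Å at the path's end. The saddle point has a C6-C5 distance of 2.17 Å in the transition state. The forecast of 2.50 Å for C6-C5 lay 0.33 Å too long.

Now the breaking bond. The reactant has C11-O3 of length 1.46 Å in the path's first minimum. The saddle point shows C11-O3 measuring 2.13 Å at the saddle point. The guess of 2.25 Å for C11-O3 proved 0.12 Å too long. The potential imitates ωB97M-V with def2-TZVPD. The energy of the saddle point was lowered by three tenths of a kcal/mol, to match DFT on related steps.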